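Start with the groups on the reacting atoms in `C/[CH:9]=[CH:7]/[CH:8]=[CH:5]/C=O.c1coc([CH:2]=[O:4])n1>>C[C@H:9]1[CH:7]=[CH:8][C@@H:5](C=O)[O:4][C@H:2]1c1ncco1`. What do you see on the chain? C9 carries a methyl group and C5 carries an aldehyde group, with C7 and C8 between them, and the chain has two double bonds, C9-C7 and C8-C5. Now look at the other molecule. C2 is the aldehyde carbon, bonded to the oxazole ring at the ring carbon between nitrogen and oxygen, and O4 is the aldehyde oxygen.

What must change? You can read that off the product as well. C9-C2 and C5-O4 form, and these two new bonds close a six-membered ring. C7-C8 rises to a double bond. C9-C7, C8-C5 and C2-O4 each drop to a single bond.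

The step drawn here, read from left to right, is a hetero-Diels-Alder reaction of a diene with a heterodienophile.

The saddle point and the minima on both sides were optimised at B3LYP-D3(BJ)/def2-SVP, and every other level here is a single point on those structures. At that saddle point the reacting atoms form a ring of six atoms, and the shape is endo. So what is open for you? How far does each other level stand from the geometry's own level, and how high is the barrier at each?

One convention for all that comes: unless something else is named, an energy here is an electronic energy at B3LYP-D3(BJ)/def2-SVP in the gas phase and a barrier is counted from the separated molecules.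

Stay with the same functional and change the basis set: from B3LYP-D3(BJ)/def2-SVP to B3LYP-D3(BJ)/def2-TZVP//B3LYP-D3(BJ)/def2-SVP the barrier, counted from the separated molecules, rises by 5.6 kcal/mol; both barriers are in electronic energy in the gas phase. Then go to a second functional: from B3LYP-D3(BJ)/def2-SVP to M06-2X/6-311+G(d,p)//B3LYP-D3(BJ)/def2-SVP the barrier, counted from the separated molecules, rises by 3.0 kcal/mol; both barriers are in electronic energy in the gas phase. For that second functional with its other basis set, from B3LYP-D3(BJ)/def2-SVP to M06-2X/def2-TZVP//B3LYP-D3(BJ)/def2-SVP the barrier, counted from the separated molecules, rises by 5.0 kcal/mol; both barriers are in electronic energy in the gas phase. For a third functional on the basis set of the geometry, from B3LYP-D3(BJ)/def2-SVP to ωB97X-D/def2-SVP//B3LYP-D3(BJ)/def2-SVP the barrier, counted from the separated molecules, rises by 1.8 kcal/mol; both barriers are in electronic energy in the gas phase. For that third functional on the other basis set, from B3LYP-D3(BJ)/def2-SVP to ωB97X-D/def2-TZVP//B3LYP-D3(BJ)/def2-SVP the barrier, counted from the separated molecules, rises by 7.3 kcal/mol; both barriers are in electronic energy in the gas phase.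

Now the barriers themselves, in that same order: keeping the structures of the saddle point and of the minima on both sides as B3LYP-D3(BJ)/def2-SVP gave them, the barrier in electronic energy above the separated molecules in the gas phase is 21.8 kcal/mol at B3LYP-D3(BJ)/def2-SVP, 27.4 kcal/mol at B3LYP-D3(BJ)/def2-TZVP, 24.8 kcal/mol at M06-2X/6-311+G(d,p), 26.8 kcal/mol at M06-2X/def2-TZVP, 23.6 kcal/mol at ωB97X-D/def2-SVP and 29.1 kcal/mol at ωB97X-D/def2-TZVP.

And the reaction energies, in the same order again? For the step as drawn, the calculation arrives at a reaction energy of -17.8 kcal/mol at B3LYP-D3(BJ)/def2-SVP in the gas phase, in electronic energy, between the separate, relaxed molecules of the two sides and a reaction energy of -9.0 kcal/mol at B3LYP-D3(BJ)/def2-TZVP//B3LYP-D3(BJ)/def2-SVP in the gas phase, in electronic energy, between the separate, relaxed molecules of the two sides. Next stand a reaction energy of -22.3 kcal/mol at M06-2X/6-311+G(d,p)//B3LYP-D3(BJ)/def2-SVP in the gas phase, in electronic energy, between the separate, relaxed molecules of the two sides and a reaction energy of -20.5 kcal/mol at M06-2X/def2-TZVP//B3LYP-D3(BJ)/def2-SVP in the gas phase, in electronic energy, between the separate, relaxed molecules of the two sides. The last pair is a reaction energy of -25.5 kcal/mol at ωB97X-D/def2-SVP//B3LYP-D3(BJ)/def2-SVP in the gas phase, in electronic energy, between the separate, relaxed molecules of the two sides and a reaction energy of -17.1 kcal/mol at ωB97X-D/def2-TZVP//B3LYP-D3(BJ)/def2-SVP in the gas phase, in electronic energy, between the separate, relaxed molecules of the two sides.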